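The 4-fluorophenyl member: `C[C:4]1=[CH:2][CH2:5][S:7](=O)(=O)[CH2:8][CH:1]=[C:6]1c1ccc(F)cc1>>C/[C:4]([CH:2]=[CH2:5])=[C:6](\c1ccc(F)cc1)[CH:1]=[CH2:8].O=[S:7]=O`

The cyano member: `C[C:4]1=[CH:2][CH2:5][S:7](=O)(=O)[CH2:8][CH:1]=[C:6]1C#N>>C/[C:4]([CH:2]=[CH2:5])=[C:6](\C#N)[CH:1]=[CH2:8].O=[S:7]=O`

The two reactions drawn here belong to one class: read from left to right, each is a cheletropic loss of sulfur dioxide from a 2,7-dihydrothiepine 1,1-dioxide to a hexa-1,3,5-triene whose middle double bond is cis along the chain.

One group separates the two reactions: the group on C6 is a 4-fluorophenyl ring in the 4-fluorophenyl member and a cyano group in the cyano member. Every other atom of the two reactants is the same. Each reactant is a seven-membered ring of six carbon atoms and one sulfur atom, S7, which bears two oxygen atoms. Going round the ring from S7, one meets the methylene carbon C5, then C2, C4, C6, C1 and the methylene carbon C8, the second neighbour of S7. C4 carries a methyl group, and the ring double bonds are C2-C4 and C6-C1.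

As drawn, two bonds break and none forms. In both members the bonds that break are C5-S7 and C8-S7. Along the carbon skeleton, C2-C4 drops to a single bond, C6-C1 drops to a single bond, C5-C2 rises to a double bond, C4-C6 rises to a double bond and C1-C8 rises to a double bond.

C6 keeps its three neighbours, C1, C4 and the changed group, and it has no bond to S7. The changed group stands neither on an atom that loses a bond to S7 nor next to one: C1 lies between C6 and C8, and C4 and C2 lie between C6 and C5.

Each reaction gives two products: sulfur dioxide, made of S7 and its two oxygen atoms, and an open-chain triene whose carbon chain runs from C5 through C2, C4, C6 and C1 to C8, with the methyl group on C4 and the changed group on C6.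

The two barriers have the same kind of zero: the reactant at its lowest located minimum; a gap is called only where it is larger than 1.0 kcal/mol; the numbers compared are barriers at B3LYP-D3(BJ)/def2-SVP in the gas phase; the geometries come from B3LYP-D3(BJ)/def2-SVP for both kinds of energy, the harmonic frequencies from the same level; the free energies are for 298.15 K, each molecule taken as an ideal gas at 1 atm.

In electronic energy one finds a barrier of 22.9 kcal/mol for the 4-fluorophenyl member and of 21.3 kcal/mol for the cyano member; the cyano member's is the lower by 1.6 kcal/mol.

In free energy the calculation gives 18.6 kcal/mol for the 4-fluorophenyl member and 16.4 kcal/mol for the cyano member: the two lie 2.2 kcal/mol apart, and the cyano member has the lower barrier.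

The change from electronic energy to free energy moves the 4-fluorophenyl member's barrier by -4.3 kcal/mol and the cyano member's by -4.9 kcal/mol; taken as the cyano member's barrier less the 4-fluorophenyl member's, the gap is -1.6 kcal/mol in electronic energy and -2.2 kcal/mol in free energy, a move of 0.6 kcal/mol.

Over 128 counted pairs, made of 92 reactions of this class, a gap moves by 0.4 kcal/mol in the median where a barrier moves by 4.3 kcal/mol (sizes alone), and by 0.8 kcal/mol or less in eight pairs of ten; the order that is called in electronic energy, in 67 pairs, stands in free energy in 53, is turned round in none and is too close to call in 14; this pair is one of those counted.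

Where a further pair of the class comes in, the gap in electronic energy carries over to free energy as it is, within 0.8 kcal/mol in eight cases of ten; the barriers themselves move at least twice as far: 4.3 kcal/mol in the median against 0.4 kcal/mol; these numbers leave aside how near the harmonic treatment comes to the truth.

With 0.6 kcal/mol, the move of this pair's gap lies within the allowance of 0.8 kcal/mol; the pair's order holds: the cyano member has the lower barrier in electronic energy and in free energy.

How often such an estimate holds was counted on some computed cases of the class; for further cases it may hold less often.

B3LYP-D3(BJ)/def2-SVP puts the electronic barriers too low: on the same geometries ωB97M-V/def2-TZVP gives 40.0 kcal/mol for the 4-fluorophenyl member and 37.7 kcal/mol for the cyano member.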